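`[CH:7]#[N+:1][NH-:4].CC(=O)N(C)[C:8](C)=[CH2:2]>>CC(=O)N(C)[C@:8]1(C)[CH:7]=[N:1][NH:4][CH2:2]1`

`[CH:7]#[N+:1][NH-:4].CC[C:8](C)=[CH2:2]>>CC[C@:8]1(C)[CH:7]=[N:1][NH:4][CH2:2]1`

One class holds both reactions shown: taken from left to right as drawn, either one is a 1,3-dipolar cycloaddition of a nitrile imine to an alkene.

Both reactions start from the same small molecule on the left-hand side: the nitrile imine, in which C7 carries one hydrogen and a triple bond to N1, and N4 carries one hydrogen. N1 bears a formal plus charge and N4 a formal minus charge. Its partner on the left-hand side is an alkene in each case, with a double bond between C8 and the methylene carbon C2, and a methyl group on C8. On the right-hand side of each reaction stands one molecule, a five-membered ring of C7, N1, N4, C2 and C8, with no formal charges. The ring has two bonds that the left-hand side lacks: C7-C8 and N4-C2. C8-C2 drops to a single bond, and C7-N1, triple on the left-hand side, is double on the right-hand side. The one change between the two reactions is the second group on C8. In the acetyl(methyl)amino member that group is joined to C8 through its nitrogen, which also carries a methyl group and an acetyl group; in the ethyl member it is an ethyl group, joined through its methylene carbon. On each side of each reaction the group stands directly on C8, an atom whose bonds change, and on the right-hand side C8 is a ring carbon next to C7 and C2.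

The same structures, those optimised in the gas phase, are used in both media; two reaction energies within 1.0 kcal/mol of each other are too close to call; otherwise the more negative one is named as the lower; what is compared throughout is the electronic reaction energy at B3LYP-D3(BJ)/def2-SVP; for both members the reaction energy is taken between the separate, relaxed molecules of the two sides, right-hand side less left-hand side. Taken in the gas phase, the reaction energy is -56.6 kcal/mol in the acetyl(methyl)amino member's case and -60.4 kcal/mol in the ethyl member's: the ethyl member is lower in reaction energy by 3.8 kcal/mol. The reaction energies in a conductor-like polarizable continuum model of acetonitrile are -56.0 kcal/mol (the acetyl(methyl)amino member) and -59.2 kcal/mol (the ethyl member): the ethyl member is lower in reaction energy by 3.2 kcal/mol. The ethyl member's reaction energy less the acetyl(methyl)amino member's equals the energy of an exchange on paper, in which the ethyl member's reaction runs forwards and the acetyl(methyl)amino member's backwards. On going from the gas phase to the conductor-like model of acetonitrile the reaction energy of the acetyl(methyl)amino member shifts by +0.6 kcal/mol, the one of the ethyl member by +1.2 kcal/mol; that takes the difference from -3.8 kcal/mol to -3.2 kcal/mol: a change of 0.6 kcal/mol. The count for this class covers 149 pairs built from 178 reactions: the median shift of a reaction energy is 1.1 kcal/mol in size, the median change of a difference 0.8 kcal/mol; eight in ten differences change by 1.2 kcal/mol or less; 101 pairs can be ranked in the gas phase, and in the conductor-like model of acetonitrile the ranking is unchanged in 87, reversed in none and lost, as too close, in 14; this pair was itself counted. On a further pair from this class, the difference in the gas phase serves as the estimate in the conductor-like model of acetonitrile, to within 1.2 kcal/mol eight times out of ten; the ranking is kept in 87 of 101 ranked pairs; single reaction energies are shifted more, but less than twice as much: 1.1 kcal/mol against 0.8 kcal/mol in the median; what is measured is the change of medium, not the error of the continuum model. This pair's own difference changes by 0.6 kcal/mol between the two settings, within the rule's 1.2 kcal/mol; the ethyl member stays the lower member, in the gas phase and in the conductor-like model of acetonitrile.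

How often such an estimate holds was counted on some computed cases of the class; for further cases it may hold less often.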